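`FC(F)(F)c1cccc(C[S@H+:9][SiH2-:3])c1`

Notes to self on this one. Reacting atoms as the drawing has them: S9 carries a methylene group that ties it to a benzene ring, and it also carries H9 and Si3, while Si3 has two hydrogens of its own beside its bond to S9: `FC(F)(F)c1cccc(C[S@H+:9][SiH2-:3])c1>>FC(F)(F)c1cccc(C[S:9][SiH3:3])c1`. As drawn, from left to right, this step is a shift of a hydrogen from sulfur to silicon in the Lewis adduct of a silylene with a single thiol molecule, the second half of the insertion into the S-H bond, computed in the gas phase. In the reactant S9 bears a formal positive charge, and the labelled drawing specifies its configuration. Si3 bears a formal negative charge, on the atom right next to the positive one, and the reactant is neutral overall. The ring has a trifluoromethyl group meta to the methylene group, with one ring carbon between the two substituted positions. Now the bonds: Si3-H9 forms and S9-H9 breaks. In the product S9 is bonded to the methylene carbon and to Si3, and it carries no formal charge. Si3 is bonded to S9, to the former H9 and to its two other hydrogens, and it is formally uncharged as well. Every barrier is taken from the reactant at its lowest located minimum; the level is B3LYP-D3(BJ)/def2-SVP throughout, and the kind of energy is electronic; the geometries are those optimised in the gas phase, and a solvent model enters by single-point energies on them. In the gas phase this step's barrier is 15.1 kcal/mol; in a conductor-like polarizable continuum model of acetonitrile it is 19.4 kcal/mol, a shift of +4.3 kcal/mol with the change of medium. Among the steps counted for the class, 141 in all, the shifts centre on a median of +3.7 kcal/mol, with eight of ten inside +2.8 kcal/mol to +4.6 kcal/mol; this step belongs to those counted and lies within that span. Turning to a further step of this class, the estimate of the barrier in the conductor-like model of acetonitrile is the value in the gas phase plus 3.7 kcal/mol, the margin being 0.9 kcal/mol, the span's greatest distance from the median; that margin is on the change of medium alone. With this step's own numbers the rule reads 15.1 kcal/mol plus 3.7 kcal/mol, or 18.8 kcal/mol; the calculation in the conductor-like model of acetonitrile gives 19.4 kcal/mol; the two lie 0.6 kcal/mol apart, inside the margin; the barrier in the gas phase, left as it is, lies 4.3 kcal/mol from the value computed in the conductor-like model of acetonitrile.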